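The reactant is `CN(C)[C:4]([O:8][C@H:9](C#N)[CH:5]=[CH2:6])=[CH2:7]`. C4 carries three substituents: a dimethylamino group, the oxygen O8 and, through a double bond, the methylene end C7. O8 leads on to C9, a stereocentre that bears one hydrogen, a cyano group and the vinyl group made up of C5 and C6. Reading from one methylene end to the other gives a chain of six atoms, C7, C4, O8, C9, C5 and C6, with a double bond at each end and the single bond O8-C9 in the middle.

The product as drawn is `CN(C)[C:4](=[O:8])[CH2:7][CH2:6]/[CH:5]=[CH:9]/C#N`. The dimethylamino group still stands on C4, but C4 now holds O8 as a carbonyl oxygen, so that end of the molecule has become a dimethylamide group. C7 and C6 are now neighbours, two methylene groups in a row, and C6 is attached to C5. C5 and C9 share a double bond, drawn trans, and the cyano group stands directly on C9, which is no longer a stereocentre.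

Setting the two drawings side by side tells which bonds have to change. C7-C6 forms and O8-C9 breaks: the two methylene ends of the chain join, and the chain is severed at its middle bond. C4-O8 rises to a double bond and C9-C5 rises to a double bond, while C7-C4 drops to a single bond and C5-C6 drops to a single bond. The chain has two double bonds on either side of the arrow, in new places. At the saddle point of this step the reacting atoms form a ring of six atoms, in the shape of a boat.

Energies are electronic, at B3LYP-D3(BJ)/def2-SVP; the barrier is counted from the minimum at the reactant end of the path; each number in a solvent rests on single points at the gas-phase geometries and is set against the gas phase; 0.5 kcal/mol or less counts as about the same. The calculation finds a barrier of 15.0 kcal/mol in the gas phase for this step. With the conductor-like model, acetonitrile lowers the barrier by 0.6 kcal/mol; toluene lowers it by 0.2 kcal/mol: the second counts as about the same as in the gas phase. With SMD, acetonitrile lowers the barrier by 0.7 kcal/mol; toluene lowers it by 0.7 kcal/mol. Which of the two continuum models is used, the conductor-like one or SMD, moves the barrier by no more than 0.5 kcal/mol for either solvent. By charge is meant the IAO charge. The labelled atoms are the six chain atoms C7, C4, O8, C9, C5 and C6 as drawn, and at them C7-C6 forms, O8-C9 breaks, C4-O8 and C9-C5 rise to double bonds, and C7-C4 and C5-C6 drop to single bonds. At the transition state the labelled atoms bear about as much charge, signs aside, as at the reactant end of the path. Of every 100 steps computed alike whose labelled atoms bear about as much charge, signs aside, at the transition state, acetonitrile in the conductor-like model lowers the barrier in 51, leaves it about the same in 33 and raises it in 16: this step is one of the 51 with the lower barrier; in SMD acetonitrile lowers this step's barrier.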